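The question is which bonds change when the diene `C=CC=C` meets the dienophile `O=C1C=CC(=O)N1`, by which two names the addition can go, and how high the barrier is on each path.

Begin with the atoms as drawn. With labels the diene is `[CH2:7]=[CH:5][CH:6]=[CH2:4]`, an open chain of four carbons, C7, C5, C6 and C4, with double bonds at C7-C5 and C6-C4 and a single bond at C5-C6. Its two ends, C7 and C4, are methylene ends that carry hydrogen alone, and its two inner carbons, C5 and C6, carry one hydrogen each. With labels the dienophile is `O=C1NC(=O)[CH:9]=[CH:3]1`. It is a ring of five atoms: two carbonyl carbons, the nitrogen that joins them, and two alkene carbons. C3 and C9 are those alkene carbons. They are joined by a double bond, and each of them is bonded to a carbonyl group.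

The reaction as drawn is `[CH2:7]=[CH:5][CH:6]=[CH2:4].O=C1NC(=O)[CH:9]=[CH:3]1>>O=C1NC(=O)[C@@H:9]2[CH2:4][CH:6]=[CH:5][CH2:7][C@H:3]12`. Reading the labels across the arrow, C7 is joined to C3 and C4 is joined to C9, so a new ring closes. Two bonds form, C7-C3 and C4-C9. C3-C9 drops to a single bond, C7-C5 drops to a single bond, C6-C4 drops to a single bond, and C5-C6 rises to a double bond. These bonds are the same on both paths. At either transition state the reacting atoms form a ring of six atoms. The paths go by the names exo and endo: on the exo path the rest of the dienophile's ring, the ring that holds C3 and C9, points away from the diene's two inner carbons, C5 and C6, and on the endo path it points towards them.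

Before any number, the forecaster reasoned that the endo arrangement would let the carbonyl carbons interact through space with C5 and C6. It argued that the exo arrangement would lose that contact and gain nothing in return. It thought that the unsubstituted ends C4 and C7 would add no penalty to the endo arrangement. The forecaster expected that the endo transition state would lie below the exo one. It guessed a size for that gap as well.

The level is ωB97M-V/def2-TZVP//B3LYP-D3(BJ)/def2-SVP in the gas phase, the energies are given in electronic energy and a barrier is counted from the separated molecules, unless something else is named. On the order of the two barriers: the blind forecast that the endo path would have the lower barrier holds: the barrier in electronic energy above the separated molecules at ωB97M-V/def2-TZVP//B3LYP-D3(BJ)/def2-SVP in the gas phase on the endo path, 12.2 kcal/mol, is lower than that on the exo path, 14.9 kcal/mol. The blind forecast of 1.5 kcal/mol for the gap by which the endo path would lie below the other, both barriers taken in electronic energy above the separated molecules at ωB97M-V/def2-TZVP//B3LYP-D3(BJ)/def2-SVP in the gas phase, came out 1.2 kcal/mol too small, which counts as a hit.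

Now each path up to its transition state. The bond orders are of Wiberg's kind, in the IAO basis, at B3LYP-D3(BJ)/def2-SVP. Turning to the exo structure, C7-C3 at the exo transition state, 2.29 Å, and C4-C9, 2.29 Å, are about the same, and at the exo transition state, C7-C3 and C4-C9 are about equally far along. Turning to the endo structure, C7-C3 at the endo transition state, 2.28 Å, and C4-C9, 2.28 Å, are about the same, and C7-C3 and C4-C9 are about equally far along at the endo transition state. As for where each saddle point stands along its path, the transition state is early in both paths. Set side by side, the two paths are about the same in the C7-C3 distance, the C4-C9 distance, the share of its change in bond order that C7-C3 has made and the share of its change in bond order that C4-C9 has made, all at the transition state.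

With both barriers in hand, the endo path is favoured over the exo path, of the paths computed. In numbers, the barrier in electronic energy above the separated molecules at ωB97M-V/def2-TZVP//B3LYP-D3(BJ)/def2-SVP in the gas phase of the endo path lies 2.7 kcal/mol below that of the exo path.

What of the reaction energy, the step from the two separate molecules to the ring? The reaction energy in electronic energy between the separate, relaxed molecules of the two sides at ωB97M-V/def2-TZVP//B3LYP-D3(BJ)/def2-SVP in the gas phase on the exo path, -48.4 kcal/mol, is higher than that on the endo path, -50.3 kcal/mol. Beside the gap stands a second comparison of the two barriers, and in it the barrier in electronic energy above the separated molecules at B3LYP-D3(BJ)/def2-SVP in the gas phase on the exo path, 8.7 kcal/mol, is higher than that on the endo path, 5.9 kcal/mol.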